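`O=[N+]([O-])c1cccc(C[CH2:7][C:8](=O)[CH:4]=[N+:9]=[N-:2])c1`

C7-C4 has to be made in this step, and C7-C8 and C4-N9 have to be broken. The reaction as drawn is `O=[N+]([O-])c1cccc(C[CH2:7][C:8](=O)[CH:4]=[N+:9]=[N-:2])c1>>[N:2]#[N:9].O=[N+]([O-])c1cccc(C[CH2:7][CH:4]=[C:8]=O)c1`. The step drawn here, read from left to right, is a Wolff rearrangement.

Reading the left side, C4 carries one hydrogen and is bonded to the carbonyl carbon C8 and, through C4-N9, to the chain of two nitrogens, N9 and N2. C8 has its oxygen and, on its other side, the methylene carbon C7. A second methylene links C7 to a benzene ring that holds a nitro group in the meta position. The nitro group and the ring are drawn alike on both sides of the arrow. On the right side, N9 and N2 stand apart as a molecule of dinitrogen with a triple bond between them. C7 is now bonded to C4, C4 is joined to C8 by a drawn double bond, and C8 keeps its oxygen. C7 has therefore changed its partner from C8 to C4, while C4 has lost N9. Two matters remain open from the drawing alone: where the transition state lies on the path, and how the three bonds are timed against one another.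

For the numbers, energies are given in electronic energy at B3LYP-D3(BJ)/def2-SVP in the gas phase, unless something else is named, and a barrier is counted from the minimum at the reactant end of the path. The bond orders are of Wiberg's kind, in the IAO basis and the charges are IAO charges.

Look at C4, which stands in both C7-C4 and C4-N9: at 1% of the stretch of the path in which the bonds change the electronic energy at B3LYP-D3(BJ)/def2-SVP in the gas phase is 15.1 kcal/mol above the minimum at the reactant end of the path, with C7-C4 at 2.52 Å (bond order 0.01), C7-C8 at 1.54 Å (0.95), C4-N9 at 1.47 Å (1.15).

Where does the transition state lie? The transition state lies at 37% of the stretch of the path in which the bonds change. The calculation finds for that saddle point a barrier of 44.1 kcal/mol in electronic energy above the minimum at the reactant end of the path at B3LYP-D3(BJ)/def2-SVP in the gas phase. Beside it stands a barrier of 35.1 kcal/mol in electronic energy above the minimum at the reactant end of the path at ωB97M-V/def2-TZVP//B3LYP-D3(BJ)/def2-SVP in the gas phase.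

How far have the bond changes come there? Judged by how far the bond changes have come at the transition state, 40% on average (under 40% early, over 60% late), the transition state is central; the per cent of the stretch says where it lies on the way, which is another measure. Which of the two has come further at the transition state, C4-N9 or C7-C4? C4-N9 is further along than C7-C4 at the transition state. And C4-N9 against C7-C8? C4-N9 is further along than C7-C8 at the transition state.

Do the bonds change together or one after the other? Along the path C7-C4 lags behind C4-N9, and along the path C7-C8 lags behind C4-N9. Placed on the stretch, C4-N9 is half changed at 17% of the stretch of the path in which the bonds change, C7-C4 is half changed at 62% of that stretch, and C7-C8 is half changed at 59% of that stretch. Along the path the bonds change in one stage.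

Now look at C7, which stands in C7-C4 and C7-C8: at 99% of the stretch of the path in which the bonds change the electronic energy at B3LYP-D3(BJ)/def2-SVP in the gas phase is 2.0 kcal/mol below the minimum at the reactant end of the path, with C7-C4 at 1.57 Å (bond order 0.91), C7-C8 at 2.15 Å (0.08), C4-N9 at 2.95 Å (0.00).

The point at 99% of that stretch is not the path's end: its energy stands 21.3 kcal/mol above the minimum at the product end of the path. The step has a reaction energy in electronic energy between the minima at the two ends of the path at B3LYP-D3(BJ)/def2-SVP in the gas phase that comes to -23.3 kcal/mol. This step's reaction energy is better taken from ωB97M-V/def2-TZVP, which on the same geometries gives -33.1 kcal/mol.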